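A: Start with the groups on the reacting atoms in this step: `C/[C:9](=[CH:5]\COC[CH:8]=[CH2:6])[CH:3]=[CH2:2]>>C[C:9]1=[CH:3][CH2:2][CH2:6][C@H:8]2COC[C@@H:5]21`. C9 carries a methyl group and is bonded to both C5 and C3. C5 carries one hydrogen and a methylene group, and that methylene group leads through the ether oxygen and a second methylene group to C8.

B: So C5 and C8 are tied to each other by a chain of three atoms, with the oxygen in the middle. C8 carries one hydrogen besides that chain. C2 and C6 are plain terminal methylene carbons, with double bonds to C3 and to C8 respectively.

A: Then the drawing asks for two new bonds: C5-C8 forms and C2-C6 forms. C5-C9, C3-C2 and C8-C6 each drop to a single bond, and C9-C3 rises to a double bond.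

B: The product as drawn has a six-membered carbon ring with one double bond, fused to a five-membered ring that holds the oxygen. The methyl group stays on C9, and C5 and C8 are the two carbons shared by the rings.

A: As drawn, from left to right, this step is an intramolecular Diels-Alder reaction.

B: Now to the calculation.

A: The level is B3LYP-D3(BJ)/def2-SVP in the gas phase, the energies are given in electronic energy and a barrier is counted from the minimum at the reactant end of the path, unless something else is named. Charges are IAO charges and bond orders are Wiberg bond orders in the IAO basis. Along the path the bonds change in one stage. At the saddle point the ring fusion is trans.

B: Where does the transition state lie?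

A: 45% of the stretch of the path in which the bonds change lies before the transition state.

B: How high is the barrier there?

A: The calculation finds an 18.9 kcal/mol barrier in electronic energy above the minimum at the reactant end of the path at B3LYP-D3(BJ)/def2-SVP in the gas phase. Beside it stands a 23.3 kcal/mol barrier in electronic energy above the minimum at the reactant end of the path at ωB97M-V/def2-TZVP//B3LYP-D3(BJ)/def2-SVP in the gas phase.

B: How far have the bond changes come at the transition state?

A: Judged by how far the bond changes have come at the transition state, 34% on average (under 40% early, over 60% late), the transition state is early; the per cent of the stretch says where it lies on the way, which is another measure.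

B: Now look at the two new bonds, C5-C8 and C2-C6.

A: 49% into the stretch of the path in which the bonds change, the electronic energy at B3LYP-D3(BJ)/def2-SVP in the gas phase stands at 18.7 kcal/mol above the minimum at the reactant end of the path; C5-C8 is 2.15 Å long (bond order 0.39), C2-C6 is 2.29 Å long (0.40).

B: Keep to the same atoms: C5 and C8, C2 and C6.

A: Then 96% into that stretch the energy stands at -22.2 kcal/mol; C5-C8 is 1.65 Å long (bond order 0.91), C2-C6 is 1.73 Å long (0.94). From the point at 96% of that stretch the energy has 16.6 kcal/mol yet to fall to the minimum at the product end of the path. The step comes to a -38.8 kcal/mol reaction energy in electronic energy between the minima at the two ends of the path at B3LYP-D3(BJ)/def2-SVP in the gas phase.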